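Six atoms make up the ring in which the bonds change at the saddle point of the step `Cl[C:4]([CH:7]=[CH2:6])=[CH2:5].O=C[C:9](F)=[CH2:2]>>O=C[C@:9]1(F)[CH2:6][CH:7]=[C:4](Cl)[CH2:5][CH2:2]1`. As drawn, from left to right, this step is a Diels-Alder reaction. Reading round that ring, the atoms are C5, C4, C7, C6, C9 and C2. In the drawing, C4 carries the chlorine and stands between the double bond C4-C5 and the single bond C7-C4, and C7 is doubly bonded to C6. C9 carries the fluorine and the formyl group and is doubly bonded to C2. Two bonds form, C6-C9 and C5-C2. C7-C4 rises to a double bond. Each of C6-C7, C4-C5 and C9-C2 drops to a single bond. The transition state is endo, with the formyl group as reference, and s-cis.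

The saddle point and the minima on both sides were optimised at B3LYP-D3(BJ)/def2-SVP in the gas phase. Every other level here is a single point on those geometries. How high does the saddle point stand above the two reactants at the level of its own geometry? And how far does that number differ at each of the other levels? Unless something else is named, barriers are counted from the separated molecules and given in electronic energy, in the gas phase, at B3LYP-D3(BJ)/def2-SVP. The calculation gives a 9.3 kcal/mol barrier at B3LYP-D3(BJ)/def2-SVP in the gas phase, in electronic energy, above the separated molecules. The reaction as a whole comes out with a -48.2 kcal/mol reaction energy at B3LYP-D3(BJ)/def2-SVP in the gas phase, in electronic energy, between the separate, relaxed molecules of the two sides.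

Now the other levels, one by one. The first single point keeps the functional of the geometry's own level and takes another basis set. It yields a 12.7 kcal/mol barrier at B3LYP-D3(BJ)/def2-TZVP//B3LYP-D3(BJ)/def2-SVP in the gas phase, in electronic energy, above the separated molecules. For the reaction it returns a -41.8 kcal/mol reaction energy at B3LYP-D3(BJ)/def2-TZVP//B3LYP-D3(BJ)/def2-SVP in the gas phase, in electronic energy, between the separate, relaxed molecules of the two sides. Going from B3LYP-D3(BJ)/def2-SVP to B3LYP-D3(BJ)/def2-TZVP//B3LYP-D3(BJ)/def2-SVP, in electronic energy in the gas phase, raises the barrier, counted from the separated molecules, by 3.4 kcal/mol.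

A further single point, with another basis set again, comes to a 16.8 kcal/mol barrier at B3LYP/6-31G(d)//B3LYP-D3(BJ)/def2-SVP in the gas phase, in electronic energy, above the separated molecules. The same single point returns a -42.1 kcal/mol reaction energy at B3LYP/6-31G(d)//B3LYP-D3(BJ)/def2-SVP in the gas phase, in electronic energy, between the separate, relaxed molecules of the two sides. Going from B3LYP-D3(BJ)/def2-SVP to B3LYP/6-31G(d)//B3LYP-D3(BJ)/def2-SVP, in electronic energy in the gas phase, raises the barrier, counted from the separated molecules, by 7.5 kcal/mol.

The last level in the series has a functional of its own and the basis set of the first single point. This calculation delivers a 17.0 kcal/mol barrier at ωB97X-D/def2-TZVP//B3LYP-D3(BJ)/def2-SVP in the gas phase, in electronic energy, above the separated molecules. Beside it stands a -49.5 kcal/mol reaction energy at ωB97X-D/def2-TZVP//B3LYP-D3(BJ)/def2-SVP in the gas phase, in electronic energy, between the separate, relaxed molecules of the two sides. Going from B3LYP-D3(BJ)/def2-SVP to ωB97X-D/def2-TZVP//B3LYP-D3(BJ)/def2-SVP, in electronic energy in the gas phase, raises the barrier, counted from the separated molecules, by 7.7 kcal/mol.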